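The acetamido member: `C[N+:4](=[CH2:2])[CH2-:3].CC(=O)N[CH:5]=[CH2:6]>>CC(=O)N[C@H:5]1[CH2:3][N:4](C)[CH2:2][CH2:6]1`. The propyl member: `C[N+:4](=[CH2:2])[CH2-:3].CCC[CH:5]=[CH2:6]>>CCC[C@@H:5]1[CH2:3][N:4](C)[CH2:2][CH2:6]1`. The two reactions shown share their class: either one, taken from left to right as drawn, is a 1,3-dipolar cycloaddition of an azomethine ylide to an alkene.

Same in both: the left-hand side holds the ylide `C[N+:4](=[CH2:2])[CH2-:3]`, with N4 carrying a methyl group, a double bond to C2 and a single bond to C3, a plus charge on N4 and a minus charge on C3. Beside it stands an alkene with C5 double-bonded to C6, C6 being a bare methylene end: `CC(=O)N[CH:5]=[CH2:6]` in the acetamido member, `CCC[CH:5]=[CH2:6]` in the propyl member. The right-hand side is one neutral molecule in each case, with a five-membered ring of C5, C3, N4, C2 and C6: `CC(=O)N[C@H:5]1[CH2:3][N:4](C)[CH2:2][CH2:6]1` for the acetamido member, `CCC[C@@H:5]1[CH2:3][N:4](C)[CH2:2][CH2:6]1` for the propyl member. Two bonds form, the same pair in both members: C2-C6 and C3-C5. C2-N4 drops to a single bond, C6-C5 drops to a single bond, and the charges on N4 and C3 are gone. The one changed group is the group on C5: acetamido, joined through its nitrogen, in the acetamido member, and propyl, joined through an end carbon, in the propyl member. On both sides it sits directly on C5, an atom whose bonds change.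

Lower means more negative or less positive, and a lower member is named only where the two differ by more than 1.0 kcal/mol; right-hand side less left-hand side, taken between the separate, relaxed molecules of the two sides: that is either member's reaction energy; in the solvent model no structure is relaxed again: reactants and products stand as optimised in the gas phase; the four reaction energies are electronic energies, computed at B3LYP-D3(BJ)/def2-SVP. Taken in the gas phase, the reaction energy is -67.0 kcal/mol in the acetamido member's case and -69.4 kcal/mol in the propyl member's: the propyl member is lower in reaction energy by 2.4 kcal/mol. In a conductor-like polarizable continuum model of acetonitrile the reaction energy of the acetamido member is -63.6 kcal/mol and that of the propyl member -66.7 kcal/mol; the two differ by 3.1 kcal/mol, with the propyl member the lower. Run the propyl member's reaction forwards and the acetamido member's backwards, on paper: the energy of that exchange is the propyl member's reaction energy less the acetamido member's. Putting the conductor-like model of acetonitrile in place of the gas phase shifts the acetamido member's reaction energy by +3.4 kcal/mol and the propyl member's by +2.7 kcal/mol; the difference reads -2.4 kcal/mol in the gas phase and -3.1 kcal/mol in the conductor-like model of acetonitrile and so changes by 0.7 kcal/mol. From 354 reactions of this class 381 pairs were formed and counted: a pair's difference changes by a median of 0.5 kcal/mol, against 4.3 kcal/mol for a reaction energy alone, both as sizes; in eight pairs out of ten the change is 1.0 kcal/mol or less; 298 pairs can be ranked in the gas phase, and in the conductor-like model of acetonitrile the ranking is unchanged in 280, reversed in none and lost, as too close, in 18; this pair was itself counted. On a further pair from this class, no correction is applied: the difference in the gas phase is taken over in the conductor-like model of acetonitrile, and eight times out of ten that misses by 1.0 kcal/mol or less; of the 298 ranked pairs the ranking survives in 280; single reaction energies are shifted at least twice as much, 4.3 kcal/mol against 0.5 kcal/mol in the median; agreement between the two settings is counted; the accuracy of the continuum model is a separate matter. The rule, applied to this pair, misses by 0.7 kcal/mol, within the 1.0 kcal/mol allowed; and the propyl member keeps the lower reaction energy from the gas phase to the conductor-like model of acetonitrile.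

How often such an estimate holds was counted on some computed cases of the class; for further cases it may hold less often.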